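A: Start with the drawings: `COC[C:4]1([C:7](=O)[N:9]=[N+:5]=[N-:1])CC1` and `[N-:1]=[N+:5]=[N:9][C:7](=O)[C:4]1(c2ccc(Cl)cc2)CC1`. Each is an acyl azide. C7 is the carbonyl carbon, it carries the azide chain through N9, and its other neighbour is C4, a carbon of a cyclopropane ring.

B: And the group that differs?

A: It sits on C4. In the methoxymethyl member, C4 bears a methylene carbon with the ether oxygen behind it. In the 4-chlorophenyl member, C4 bears the aryl ring directly, with the chlorine at the para position.

B: Is C4 a spectator?

A: C4 gains one bond and loses another. Written out for the methoxymethyl member, the reaction is `COC[C:4]1([C:7](=O)[N:9]=[N+:5]=[N-:1])CC1>>COC[C:4]1([N:9]=[C:7]=O)CC1.[N:5]#[N:1]`. C4-N9 forms, C4-C7 breaks and N9-N5 breaks. Dinitrogen leaves and the isocyanate stays. The varied group therefore stands on an atom that changes partners.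

B: What would one expect from the structures alone?

A: The forecaster pictured positive character on C4 during the migration. The forecaster reasoned that an aryl group could stabilise it through its pi system, though the para chlorine would weaken that donation. A methoxymethyl group should offer no conjugation to C4, and its oxygen would pull density away. The forecaster expected the 4-chlorophenyl member to have the lower barrier, and it guessed a figure for the gap.

B: What comes out?

A: In the calculation, barriers are counted from the reactant at its lowest located minimum; unless something else is named they are given in electronic energy, in the gas phase, at ωB97M-V/def2-TZVP//B3LYP-D3(BJ)/def2-SVP. For the two barriers, the blind forecast that the 4-chlorophenyl member would have the lower barrier holds: the barrier in electronic energy above the reactant at its lowest located minimum at ωB97M-V/def2-TZVP//B3LYP-D3(BJ)/def2-SVP in the gas phase for the 4-chlorophenyl member, 30.5 kcal/mol, is lower than that for the methoxymethyl member, 32.3 kcal/mol.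

B: And the gap between them?

A: The barrier in electronic energy above the reactant at its lowest located minimum at ωB97M-V/def2-TZVP//B3LYP-D3(BJ)/def2-SVP in the gas phase of the 4-chlorophenyl member lies 1.8 kcal/mol below that of the methoxymethyl member. The blind forecast of 1.5 kcal/mol for the gap by which the 4-chlorophenyl member would lie below the other, both barriers taken in electronic energy above the reactant at its lowest located minimum at ωB97M-V/def2-TZVP//B3LYP-D3(BJ)/def2-SVP in the gas phase, came out 0.3 kcal/mol too small, which counts as a hit.

B: Now the transition states. The group stands on C4, and the bonds at C4 are C4-N9 and C4-C7. Then comes N9-N5. How far has each come?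

A: The bond orders are of Wiberg's kind, in the IAO basis and the charges are IAO charges, at B3LYP-D3(BJ)/def2-SVP. The transition state is early in both members. At the transition state of the methoxymethyl member, N9-N5 is further along than C4-N9, and N9-N5 is further along than C4-C7 at the transition state of the methoxymethyl member.

B: The 4-chlorophenyl member?

A: At the transition state of the 4-chlorophenyl member, C4-N9 is less advanced than N9-N5, and at the transition state of the 4-chlorophenyl member, N9-N5 is further along than C4-C7.

B: What about the charges on C4, C7, N9 and N5, and how evenly the bonds change?

A: The two members are about the same in the mean share of their change in bond order that the three forming and breaking bonds have made, the charge on C4, the charge on C7, the charge on N9, the charge on N5 and the synchronicity, all at the transition state.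

B: Where does each step end, with the isocyanate and dinitrogen apart?

A: The reaction energy in electronic energy between the separate, relaxed molecules of the two sides at ωB97M-V/def2-TZVP//B3LYP-D3(BJ)/def2-SVP in the gas phase for the methoxymethyl member, -51.2 kcal/mol, is lower than that for the 4-chlorophenyl member, -50.0 kcal/mol.

B: One more look: the barriers at the level of the geometries.

A: The barrier in electronic energy above the reactant at its lowest located minimum at B3LYP-D3(BJ)/def2-SVP in the gas phase for the methoxymethyl member, 41.2 kcal/mol, is higher than that for the 4-chlorophenyl member, 38.1 kcal/mol.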